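What the forecaster could see: the structures, the bonds that change, the level and the medium. What it could not see: any number from the calculation. So I start where it started, with the drawing.

The step as drawn is `CCO[C@@H:5]1[CH:9]=[C:6](OC)[C:7]1=O>>CCO/[CH:5]=[CH:9]/[C:6](OC)=[C:7]=O`. The step drawn here, read from left to right, is an electrocyclic ring opening of a cyclobutenone to a vinylketene.

The reactant has a four-membered ring that carries a carbonyl group. Its ring atoms run C5, C9, C6, C7 and back to C5. C7 is the carbonyl carbon. C5 bears the ethoxy group and one hydrogen, C6 bears the methoxy group, C9 bears one hydrogen, and C9 is double-bonded to C6. On the way to the product C7-C5 breaks, C7-C6 rises to a double bond, C9-C5 rises to a double bond and C6-C9 drops to a single bond. That leaves C7 as the middle carbon of the ketene unit, with the methoxy group on C6 at the other carbon of that unit. In the drawn product the ethoxy oxygen and C6 stand trans across C9-C5. Three questions come out of this drawing: how high the barrier is, how long C7-C5 gets at the transition state, and what that transition state looks like.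

The forecaster reasoned that the ethoxy group would act as a strong donor on the carbon whose ring bond breaks. It expected that group to rotate outward during the opening, with its lone pair mixing with the orbital of the breaking bond. It thought the trans arrangement in the drawn product pointed to that same outward rotation. It supposed that the methoxy group on C6 should also help by conjugating with the forming ketene, which is probably mistaken, since a lone-pair donor on that carbon usually destabilises a ketene. The forecaster concluded that the barrier should come out appreciably below that of the unsubstituted ring. C7-C5 at the transition state should be stretched well past a normal single bond and should still be far from separated. The forecaster judged that stretching to be intermediate, and it concluded that the transition state would be central.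

Now the calculation. The path runs in one stage. The transition state has a single imaginary frequency of 481i cm-1. Before any energy, the convention: barriers are counted from the minimum at the reactant end of the path; unless something else is named they are given in free energy (low modes after Grimme, 1 M), in the gas phase, at ωB97X-D/def2-TZVP//B3LYP-D3(BJ)/def2-SVP.

How high, then? The opening costs a 27.1 kcal/mol barrier in free energy (low modes after Grimme, 1 M) above the minimum at the reactant end of the path at ωB97X-D/def2-TZVP//B3LYP-D3(BJ)/def2-SVP in the gas phase. The blind forecast of 26.0 kcal/mol for the barrier in free energy (low modes after Grimme, 1 M) above the minimum at the reactant end of the path at ωB97X-D/def2-TZVP//B3LYP-D3(BJ)/def2-SVP in the gas phase was 1.1 kcal/mol too low, which counts as a hit. For the step as a whole the calculation has a reaction energy in free energy (low modes after Grimme, 1 M) between the minima at the two ends of the path at ωB97X-D/def2-TZVP//B3LYP-D3(BJ)/def2-SVP in the gas phase that comes to 7.5 kcal/mol.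

Next the bond that breaks. The optimised structures have C7-C5 measuring 1.57 Å at the reactant end of the path and C7-C5 measuring 2.18 Å at the transition state. The forecast of 2.15 Å for C7-C5 was 0.03 Å too short, which counts as a hit.

How far have the bonds come at the transition state? The bond orders are of Wiberg's kind, in the IAO basis and the charges are IAO charges, at B3LYP-D3(BJ)/def2-SVP. The carbonyl carbon C7 goes with a charge of 0.36 e on C7 at the reactant end of the path and a charge of 0.30 e on C7 at the transition state. The ethoxy-bearing C5 goes with a charge of 0.05 e on C5 at the reactant end of the path and a charge of 0.02 e on C5 at the transition state. The bond that breaks comes with a bond order of 0.37 for C7-C5, and C7-C5 has covered 62% of the way to its product bond order. The other three bonds show a bond order of 1.27 for C7-C6, a bond order of 1.31 for C9-C5 and a bond order of 1.36 for C6-C9. The blind forecast that the transition state would be central does not hold: the transition state is late.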